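On the left of the board we have `CC(=O)OC[C:4](COC(C)=O)=[C:1]=O`, where C4 carries two acetoxymethyl groups and a double bond to C1, and C1 carries the oxygen. Beside it stands `C[C:2]#[CH:6]`, where C2 carries a methyl group and C6 a hydrogen. Drawn whole, the step we want to think through is `CC(=O)OC[C:4](COC(C)=O)=[C:1]=O.C[C:2]#[CH:6]>>CC(=O)OC[C:4]1(COC(C)=O)[C:1](=O)[C:2](C)=[CH:6]1`. Two bonds form, C4-C6 and C1-C2, while C4-C1 drops to a single bond and C2-C6 drops to a double bond.

As drawn, from left to right, this step is a [2+2] cycloaddition of a ketene with an alkyne to a cyclobutenone.

How high should this climb be? The forecaster reasoned that joining C1 to C2 was the less favourable direction and would add to the barrier. The forecaster argued that the acetoxy groups would withdraw only weakly through their methylene spacers. C1 would then gain hardly any extra activation. The forecaster thought an alkyne should react more sluggishly than an alkene, because reaching the bent vinylic geometry would cost more than pyramidalising an alkene carbon. For the overall energy, the forecaster reasoned that pi bonds would be traded for sigma bonds. The forecaster judged the cumulated double bond to be weak and expected the step to run clearly downhill.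

Now we need a convention. What follows is electronic energy at ωB97M-V/def2-TZVP on geometries from B3LYP-D3(BJ)/def2-SVP in the gas phase wherever nothing else is named, with each barrier counted from the separated molecules.

The climb to the saddle point comes out as a barrier of 27.7 kcal/mol in electronic energy above the separated molecules at ωB97M-V/def2-TZVP//B3LYP-D3(BJ)/def2-SVP in the gas phase. The blind forecast of 32.0 kcal/mol for the barrier in electronic energy above the separated molecules at ωB97M-V/def2-TZVP//B3LYP-D3(BJ)/def2-SVP in the gas phase came out 4.3 kcal/mol too high.

Let us keep the same saddle point and change the kind of energy. With zero-point energy in the count, we reach a barrier of 28.4 kcal/mol in electronic energy with zero-point energy above the separated molecules at ωB97M-V/def2-TZVP//B3LYP-D3(BJ)/def2-SVP in the gas phase. The enthalpy of activation is the heat content of the saddle point minus that of the separated molecules, with the vibrational and thermal terms included. Enthalpy brings us to a barrier of 27.6 kcal/mol in enthalpy above the separated molecules at ωB97M-V/def2-TZVP//B3LYP-D3(BJ)/def2-SVP in the gas phase. Free energy brings us to a barrier of 40.8 kcal/mol in free energy (harmonic, 1 atm) above the separated molecules at ωB97M-V/def2-TZVP//B3LYP-D3(BJ)/def2-SVP in the gas phase. Treating the low modes after Grimme, we get a barrier of 40.9 kcal/mol in free energy (low modes after Grimme, 1 atm) above the separated molecules at ωB97M-V/def2-TZVP//B3LYP-D3(BJ)/def2-SVP in the gas phase. We switch the standard state and arrive at a barrier of 38.9 kcal/mol in free energy (harmonic, 1 M) above the separated molecules at ωB97M-V/def2-TZVP//B3LYP-D3(BJ)/def2-SVP in the gas phase. With the low modes again after Grimme, we have a barrier of 39.0 kcal/mol in free energy (low modes after Grimme, 1 M) above the separated molecules at ωB97M-V/def2-TZVP//B3LYP-D3(BJ)/def2-SVP in the gas phase.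

Now we vary the level of theory. Keeping the structures of the saddle point and of the minima on both sides as B3LYP-D3(BJ)/def2-SVP gave them, the barrier in electronic energy above the separated molecules in the gas phase is 21.1 kcal/mol at B3LYP-D3(BJ)/def2-SVP, 19.3 kcal/mol at B3LYP-D3(BJ)/6-31G(d), 29.6 kcal/mol at M06-2X/def2-TZVP, 21.1 kcal/mol at PBE0-D3(BJ)/def2-TZVP and 27.7 kcal/mol at ωB97M-V/def2-TZVP. We can also read each one against the level of the geometry. Going from B3LYP-D3(BJ)/def2-SVP to B3LYP-D3(BJ)/6-31G(d)//B3LYP-D3(BJ)/def2-SVP, in electronic energy in the gas phase, lowers the barrier, counted from the separated molecules, by 1.8 kcal/mol. Going from B3LYP-D3(BJ)/def2-SVP to M06-2X/def2-TZVP//B3LYP-D3(BJ)/def2-SVP, in electronic energy in the gas phase, raises the barrier, counted from the separated molecules, by 8.5 kcal/mol. Going from B3LYP-D3(BJ)/def2-SVP to PBE0-D3(BJ)/def2-TZVP//B3LYP-D3(BJ)/def2-SVP, in electronic energy in the gas phase, moves the barrier, counted from the separated molecules, by 0.0 kcal/mol, which counts as about the same.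

The continuum solvents come last. Going from the gas phase to a conductor-like polarizable continuum model of acetonitrile at B3LYP-D3(BJ)/def2-SVP, in electronic energy, moves the barrier, counted from the separated molecules, by 0.4 kcal/mol, which counts as about the same. Going from the gas phase to the SMD (solvation model based on density) continuum model of acetonitrile at B3LYP-D3(BJ)/def2-SVP, in electronic energy, moves the barrier, counted from the separated molecules, by 0.5 kcal/mol, which counts as about the same. Going from the gas phase to a conductor-like polarizable continuum model of toluene at B3LYP-D3(BJ)/def2-SVP, in electronic energy, moves the barrier, counted from the separated molecules, by 0.2 kcal/mol, which counts as about the same. Going from the gas phase to the SMD (solvation model based on density) continuum model of toluene at B3LYP-D3(BJ)/def2-SVP, in electronic energy, moves the barrier, counted from the separated molecules, by 0.6 kcal/mol, which counts as about the same.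

We finish on where the step leads. The step shows a reaction energy in electronic energy between the separate, relaxed molecules of the two sides at ωB97M-V/def2-TZVP//B3LYP-D3(BJ)/def2-SVP in the gas phase that comes to -42.1 kcal/mol. The blind forecast of -31.0 kcal/mol for the reaction energy in electronic energy between the separate, relaxed molecules of the two sides at ωB97M-V/def2-TZVP//B3LYP-D3(BJ)/def2-SVP in the gas phase came out 11.1 kcal/mol too high. The path shows a reaction energy in electronic energy between the minima at the two ends of the path at ωB97M-V/def2-TZVP//B3LYP-D3(BJ)/def2-SVP in the gas phase that comes to -35.7 kcal/mol. We also have a reaction energy in electronic energy between the minima at the two ends of the path at B3LYP-D3(BJ)/def2-SVP in the gas phase that comes to -36.1 kcal/mol.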